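A: Start from the drawing, `COC[C@H:3]([CH:8]=[O:2])[CH3:6]`. C3 is the stereocentre. It bears the formyl group, made of C8, H8 and O2, the methyl carbon C6 with H6 on it, and a methoxymethyl arm that takes no part in the bond changes.

B: And the products?

A: Three fragments: carbon monoxide `[C-:8]#[O+:2]`, the allyl methyl ether `[CH2:6]=[CH:3]COC`, and dihydrogen `[H][H]`. Read bond by bond, C8-H8 breaks, C6-H6 breaks and C3-C8 breaks, while H6-H8 forms. In the drawn structures C3-C6 rises to a double bond and C8-O2 to a triple bond.

B: So the reacting atoms are C3, C8, H8, H6 and C6, which closes a ring of five atoms at the transition state. What is open, then? I see three questions. Where on the path does the transition state lie? Do the two bonds from carbon to hydrogen change in one motion or in sequence? And how high is the barrier?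

A: We need conventions for any of that. For the energies, the level is B3LYP-D3(BJ)/def2-SVP in the gas phase and the energies are given in electronic energy, unless something else is named; a barrier is counted from the minimum at the reactant end of the path. For the bonding, the charges are IAO charges and the bond orders are of Wiberg's kind, in the IAO basis.

B: Then walk the path from the reactant end. Where is the top?

A: The calculation says that the transition state comes at 54% of the stretch of the path in which the bonds change. A point close to it is the one to inspect. Look at the two hydrogens, at what still holds each of them to its carbon, and at the link from C3 to the carbonyl carbon.

B: Go on.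

A: In the calculation, 52% into the stretch of the path in which the bonds change, the electronic energy at B3LYP-D3(BJ)/def2-SVP in the gas phase stands at 75.3 kcal/mol above the minimum at the reactant end of the path; H6-H8 is 0.94 Å long (bond order 0.50), C8-H8 is 1.59 Å long (0.34), C6-H6 is 1.51 Å long (0.39), C3-C8 is 2.17 Å long (0.38).

B: That gives all four bonds at one place. My second question concerned the two bonds to hydrogen over the whole path.

A: According to the calculation, along the path C8-H8 and C6-H6 change together.

B: Now the height. What does the molecule have to pay?

A: The path's own answer from the calculation is a 75.5 kcal/mol barrier in electronic energy above the minimum at the reactant end of the path at B3LYP-D3(BJ)/def2-SVP in the gas phase. A single-point energy on the same geometries gives a 79.5 kcal/mol barrier in electronic energy above the minimum at the reactant end of the path at ωB97M-V/def2-TZVP//B3LYP-D3(BJ)/def2-SVP in the gas phase.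

B: Then the far side. Near the product end I want to see how the three fragments stand to one another: the hydrogen pair, the carbon monoxide carbon relative to C3, and where the energy is.

A: There the calculation finds that 97% into the stretch of the path in which the bonds change, the electronic energy at B3LYP-D3(BJ)/def2-SVP in the gas phase stands at 59.5 kcal/mol above the minimum at the reactant end of the path; H6-H8 is 0.76 Å long (bond order 0.93), C8-H8 is 2.18 Å long (0.04), C6-H6 is 2.17 Å long (0.03), C3-C8 is 2.43 Å long (0.09).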